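What exactly do people mean by "the barrier" of `COC[C@H:3]1[CH:2]=[N:9][CH2:6]1>>COC/[CH:3]=[CH:2]\[N:9]=[CH2:6]`, and is there a single number for it?

Begin with the bonds. C3-C6 breaks, and it is the one bond that breaks; no new bond forms between atoms that were apart. C3-C2 rises to a double bond. N9-C6 rises to a double bond. C2-N9 drops to a single bond.

The reactant holds a four-membered ring with one nitrogen in it. The product holds no ring at all. It is an open chain in which the methoxymethyl group stays on C3, and then C2, N9 and C6 run in a row, with C6 as a methylene end.

As drawn, from left to right, this step is a four-electron ring opening of a 1-azetine.

Now to your question. One saddle point lies between these two structures, and its height can be quoted as several different numbers, all of them correct. What, then, is there to ask? How high is that saddle point? What becomes of its height when another method supplies the energy? What becomes of it when a continuum surrounds the molecule? And where does the step end?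

A barrier means nothing until its terms are stated, so let us fix them. Barriers are counted from the reactant at its lowest located minimum; unless something else is named they are given in electronic energy, in the gas phase, at ωB97M-V/def2-TZVP//B3LYP-D3(BJ)/def2-SVP. On that footing the calculation arrives at a barrier of 38.4 kcal/mol in electronic energy above the reactant at its lowest located minimum at ωB97M-V/def2-TZVP//B3LYP-D3(BJ)/def2-SVP in the gas phase.

Now leave the atoms exactly where they are and change only the method that supplies the energy. Side by side, keeping the structures of the saddle point and of the minima on both sides as B3LYP-D3(BJ)/def2-SVP gave them, the barrier in electronic energy above the reactant at its lowest located minimum in the gas phase is 35.1 kcal/mol at B3LYP-D3(BJ)/def2-SVP, 36.2 kcal/mol at B3LYP/6-31G(d), 38.9 kcal/mol at M06-2X/6-31G(d), 40.6 kcal/mol at ωB97X-D/def2-SVP and 38.4 kcal/mol at ωB97M-V/def2-TZVP.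

Each of those values can also be read as a step away from the method that made the geometries. Take them one at a time. In electronic energy in the gas phase, the change from B3LYP-D3(BJ)/def2-SVP to B3LYP/6-31G(d)//B3LYP-D3(BJ)/def2-SVP raises the barrier, counted from the reactant at its lowest located minimum, by 1.1 kcal/mol. Next, in electronic energy in the gas phase, the change from B3LYP-D3(BJ)/def2-SVP to M06-2X/6-31G(d)//B3LYP-D3(BJ)/def2-SVP raises the barrier, counted from the reactant at its lowest located minimum, by 3.9 kcal/mol. The third comparison runs the same way: in electronic energy in the gas phase, the change from B3LYP-D3(BJ)/def2-SVP to ωB97X-D/def2-SVP//B3LYP-D3(BJ)/def2-SVP raises the barrier, counted from the reactant at its lowest located minimum, by 5.5 kcal/mol.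

The medium comes last, and there are three continuum treatments to go through. Going from the gas phase to a conductor-like polarizable continuum model of toluene at B3LYP-D3(BJ)/def2-SVP, in electronic energy, moves the barrier, counted from the reactant at its lowest located minimum, by 0.2 kcal/mol, which counts as about the same. Next, going from the gas phase to a conductor-like polarizable continuum model of acetonitrile at B3LYP-D3(BJ)/def2-SVP, in electronic energy, moves the barrier, counted from the reactant at its lowest located minimum, by 0.4 kcal/mol, which counts as about the same. The remaining treatment completes the set: going from the gas phase to the SMD (solvation model based on density) continuum model of acetonitrile at B3LYP-D3(BJ)/def2-SVP, in electronic energy, raises the barrier, counted from the reactant at its lowest located minimum, by 1.4 kcal/mol.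

That leaves the open chain at the far end of the path. The step has a reaction energy in electronic energy between the minima at the two ends of the path at B3LYP-D3(BJ)/def2-SVP in the gas phase that comes to -7.1 kcal/mol. The path also shows a reaction energy in electronic energy between the minima at the two ends of the path at ωB97M-V/def2-TZVP//B3LYP-D3(BJ)/def2-SVP in the gas phase that comes to -2.9 kcal/mol.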